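`COC(=O)c1ccc([C@H:2]([CH3:3])[O:5][C:6](C)=[O:4])cc1>>COC(=O)c1ccc([CH:2]=[CH2:3])cc1.C[C:6](=[O:5])[OH:4]`

`COC[C@H:2]([CH3:3])[O:5][C:6](C)=[O:4]>>COC[CH:2]=[CH2:3].C[C:6](=[O:5])[OH:4]`

Each of the two reactions drawn here, read from left to right, is an ester pyrolysis (syn elimination of an acid from a carboxylic or carbonic ester).

The core is the same in both: an acetate ester of a secondary alcohol. C2 carries one hydrogen, the methyl carbon C3 and the ester oxygen O5; O5 is bonded to the acetyl carbon C6, and C6 carries the carbonyl oxygen O4. The bond changes are also the same, so I write them once. H3 starts on C3 and ends on O4: H3-O4 forms and H3-C3 breaks. C2-O5 breaks as well. C3-C2 rises to a double bond, O5-C6 rises to a double bond, and C6-O4 drops to a single bond. At the transition state the reacting atoms form a ring of six atoms: H3, C3, C2, O5, C6 and O4.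

The one change is the group on C2, and it sits directly on a reacting atom, the carbon where C2-O5 breaks. In the 4-(methoxycarbonyl)phenyl member, that group is a benzene ring joined to C2 through one ring carbon, with a methyl ester on the ring carbon opposite. In the methoxymethyl member, it is a methylene carbon joined to C2 and bonded to the oxygen of a methoxy group.

Both reactions give acetic acid, which holds C6, O4, O5 and H3. The other product keeps the group on C2: a styrene with the methyl ester at the para position from the 4-(methoxycarbonyl)phenyl member, and allyl methyl ether from the methoxymethyl member.

The two barriers have the same kind of zero: the reactant at its lowest located minimum; the numbers compared are barriers at B3LYP-D3(BJ)/def2-SVP in the gas phase; the geometries come from B3LYP-D3(BJ)/def2-SVP for both kinds of energy, the harmonic frequencies from the same level; no lower barrier is named where the two lie within 1.0 kcal/mol; the free energies are for 298.15 K, each molecule taken as an ideal gas at 1 atm. The barriers in electronic energy are 43.9 kcal/mol for the 4-(methoxycarbonyl)phenyl member and 48.0 kcal/mol for the methoxymethyl member; the 4-(methoxycarbonyl)phenyl member's is the lower by 4.1 kcal/mol. In free energy, the 4-(methoxycarbonyl)phenyl member has a barrier of 38.0 kcal/mol and the methoxymethyl member one of 41.9 kcal/mol: the 4-(methoxycarbonyl)phenyl member has the lower barrier, by 3.9 kcal/mol. The change from electronic energy to free energy moves the 4-(methoxycarbonyl)phenyl member's barrier by -5.9 kcal/mol and the methoxymethyl member's by -6.1 kcal/mol; taken as the methoxymethyl member's barrier less the 4-(methoxycarbonyl)phenyl member's, the gap is +4.1 kcal/mol in electronic energy and +3.9 kcal/mol in free energy, a move of 0.2 kcal/mol. With 157 pairs of 169 reactions of this class counted, a gap moves by 0.4 kcal/mol in the median where a barrier moves by 4.9 kcal/mol (sizes alone), and by 1.1 kcal/mol or less in eight pairs of ten; 105 of the pairs have a gap that is called in electronic energy: in free energy the order is kept in 98 of these, turned round in none and too close to call in 7; the count takes in this pair too. If a further pair of this class is in question, the gap in free energy is usually found within 1.1 kcal/mol of the gap in electronic energy; against a gap's 0.4 kcal/mol, a barrier's own median move is 4.9 kcal/mol: twice as much or more; how true the harmonic treatment is lies outside these numbers. Here the gap moves by 0.2 kcal/mol, which is within the allowance of 1.1 kcal/mol; the pair's order holds: the 4-(methoxycarbonyl)phenyl member has the lower barrier in electronic energy and in free energy.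

How often such an estimate holds was counted on some computed cases of the class; for further cases it may hold less often.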